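`O=[c:2]1[o:9][c:1](C(F)F)[n:8][s:5]1`

Start with what sits on the reacting atoms. C1 carries a difluoromethyl group, one carbon with two fluorines and a hydrogen, and C2 carries a carbonyl oxygen outside the ring. The other three reacting atoms, O9, N8 and S5, bear no substituent at all. Now take the whole reaction with its labels: `O=[c:2]1[o:9][c:1](C(F)F)[n:8][s:5]1>>O=[C:2]=[O:9].FC(F)[C:1]#[N+:8][S-:5]`. The reactant is a five-membered ring of two carbons, one oxygen, one nitrogen and one sulfur. And what do you find on the right? Two molecules: `O=C=O`, which is carbon dioxide, and `FC(F)C#[N+][S-]`, which keeps the difluoromethyl group. The step drawn here, read from left to right, is a loss of carbon dioxide from a 1,3,4-oxathiazol-2-one to a nitrile sulfide.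

So which bonds must change? Walk round the ring from C2 and you meet O9, then C1, then N8, then S5, and from S5 you are back at C2. C1-O9 breaks, and S5-C2 breaks. Look at what these two bonds join: C1-O9 ties the ring oxygen to the carbon bearing the difluoromethyl group, and S5-C2 ties the sulfur to the carbonyl carbon. Does any new bond form between atoms that were apart? None does, as drawn. Cut those two bonds and the ring falls into two fragments.

What does the first fragment contain? It has C2, O9 and the carbonyl oxygen, and C2 stays bound to both oxygens. C2-O9 rises to a double bond, which gives you the carbon dioxide on the right.

And the second fragment? It runs from the difluoromethyl group through C1 and N8 to S5. C1-N8 appears as a triple bond on the right. N8 bears a formal plus charge and S5 a formal minus charge, and S5 ends as a terminal atom, bonded to N8 alone. The difluoromethyl group stays on C1 throughout, and the link between N8 and S5 stays as well.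

Energies are electronic, at B3LYP-D3(BJ)/def2-SVP in the gas phase, counted from the minimum at the reactant end of the path; how far a bond has come means the share made of its change in Wiberg bond order between the path's two ends. 37.8 kcal/mol is the barrier, +10.4 kcal/mol the reaction energy. The saddle point has C1-O9 at 1.98 Å (bond order 0.30) and S5-C2 at 2.30 Å (bond order 0.46). On the mean the two breaking bonds have come 64% of their way at the saddle point; the 144 steps of its class computed alike show a median of 62%, eight of ten between 61% and 62%: this step lies over the upper end of that span. These steps split at their median reaction energy, +8.4 kcal/mol: the less uphill half has its saddle points at a median of 62%, the other half at 62%: within a point of each other: in this class the two halves do not part; this step is of the more uphill half. Taken class by class, 116 classes computed alike: the classes' saddle points lie at a median of 27% in the third with the most downhill median reaction energies (-107.7 kcal/mol to -31.9 kcal/mol), 40% in the middle third, 51% in the third at the uphill end (-6.0 kcal/mol to +37.8 kcal/mol); this step's class, at +8.4 kcal/mol, belongs to the last third; for related steps textbooks know this direction, the more downhill the earlier the saddle point, as the Hammond postulate. Over the steps of this step's class the bond in C1-O9's place is the further along at the saddle point in 100 of every 100, the one in S5-C2's place in 0; in 0 the two are level or no call can be made; in this step C1-O9 is the further along. On a next step of this step's class allow for one point to either side of the class's median: eight of ten or more of its steps lie within that. On the same geometries the more reliable ωB97M-V/def2-TZVP gives this step a barrier of 46.5 kcal/mol and a reaction energy of +20.1 kcal/mol. At ωB97M-V/def2-TZVP the median reaction energy for this step's class would be about +17 kcal/mol in place of +8.4 kcal/mol.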